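`FC(F)[C:5]1=[CH:4][C:10](=[O:2])[C:6](=[O:3])[O:9]1>>FC(F)[C:5]([CH:4]=[C:10]=[O:2])=[O:9].[C-:6]#[O+:3]`

`C[Si](C)(C)[C:5]1=[CH:4][C:10](=[O:2])[C:6](=[O:3])[O:9]1>>C[Si](C)(C)[C:5]([CH:4]=[C:10]=[O:2])=[O:9].[C-:6]#[O+:3]`

Read from left to right, both reactions drawn here are of one class: each is a loss of carbon monoxide from a furan-2,3-dione to an alpha-oxoketene.

The difluoromethyl member and the trimethylsilyl member start from the same five-membered ring, made of C5, C4, C10, C6 and O9. O9 is the ring oxygen and links C5 to C6. A double bond joins C5 and C4. C10 carries the carbonyl oxygen O2, C6 carries the carbonyl oxygen O3, and these two carbonyl carbons are neighbours in the ring. In each reaction two bonds break, O9-C6 and C6-C10, and both end at C6. Their breaking opens the ring and releases C6 with O3. In the open chain, O9-C5 rises to a double bond, C4-C5 drops to a single bond and C10-C4 rises to a double bond; in the released fragment, C6-O3 rises to a triple bond. The one group that is changed sits on C5: a difluoromethyl group in one member, and in the other a trimethylsilyl group, attached through silicon. C5 is an end of neither breaking bond, and it is bonded directly to O9, an end of O9-C6. The group therefore stands next to a reacting atom. The products are carbon monoxide, made of C6 and O3, and an open-chain alpha-oxoketene. In that chain, C5 bears the group and the ketone oxygen O9, and C4 links C5 to the ketene unit of C10 and O2.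

Either member's barrier starts from the reactant at its lowest located minimum; which barrier is the lower is said only for gaps over 1.0 kcal/mol; the barriers are told in electronic energy, in the gas phase; each structure is the one optimised at B3LYP-D3(BJ)/def2-SVP, whatever the level of its energy. For the difluoromethyl member the barrier at B3LYP-D3(BJ)/def2-SVP is 23.9 kcal/mol, for the trimethylsilyl member it is 29.7 kcal/mol, a gap of 5.8 kcal/mol with the difluoromethyl member as the lower. The difluoromethyl member comes to a barrier of 20.4 kcal/mol at B3LYP-D3(BJ)/def2-TZVP, the trimethylsilyl member to one of 26.8 kcal/mol: the difluoromethyl member has the lower one, by 6.4 kcal/mol. Going from B3LYP-D3(BJ)/def2-SVP to B3LYP-D3(BJ)/def2-TZVP, the barrier of the difluoromethyl member moves by -3.5 kcal/mol, that of the trimethylsilyl member by -2.9 kcal/mol; the gap between the two, counted as the trimethylsilyl member's barrier less the difluoromethyl member's, changes from +5.8 kcal/mol to +6.4 kcal/mol, by 0.6 kcal/mol. Across 345 counted pairs of 238 reactions in this class, 3.4 kcal/mol is the median size of a barrier's move and 0.2 kcal/mol that of a gap's; eight of ten gaps move by 0.7 kcal/mol or less; the order that is called at B3LYP-D3(BJ)/def2-SVP, in 196 pairs, stands at B3LYP-D3(BJ)/def2-TZVP in 179, is turned round in none and is too close to call in 17; this pair is one of those counted. As for a further pair of this class, the gap at B3LYP-D3(BJ)/def2-SVP carries over to B3LYP-D3(BJ)/def2-TZVP as it is, within 0.7 kcal/mol in eight cases of ten; a single barrier is another matter: its median move, 3.4 kcal/mol, is at least twice the gap's, 0.2 kcal/mol; how true either level is lies outside these numbers. With 0.6 kcal/mol, the move of this pair's gap lies within the 0.7 kcal/mol that eight of ten keep; and the order stands: the lower barrier is the difluoromethyl member's at B3LYP-D3(BJ)/def2-SVP and at B3LYP-D3(BJ)/def2-TZVP.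

How often such an estimate holds was counted on some computed cases of the class; for further cases it may hold less often.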